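Which bonds change when ammonia borane meets this imine, and how high is the barrier of that step?

Look at what sits on the reacting atoms in `[BH3-:2][NH3+:1].COc1cccc(/[CH:4]=[N:6]/C)c1>>[BH2:2][NH2:1].COc1cccc([CH2:4][NH:6]C)c1`. On the left, N1 and B2 are bonded to each other and to hydrogen alone. N1 carries three hydrogens, among them H1, and a formal plus charge. B2 carries three hydrogens, among them H2, and a formal minus charge. In the other partner, C4 and N6 are joined by a double bond. C4 carries one hydrogen and a benzene ring, and that ring holds a methoxy group at the meta position relative to C4. N6 carries a methyl group and no hydrogen. Neither C4 nor N6 bears a formal charge.

Now read across the arrow. On the right, N6 holds the former H1 beside its methyl group and C4. C4 holds the former H2 beside its own hydrogen and the ring. So H1-N6 forms and H2-C4 forms, while H1-N1 breaks and B2-H2 breaks. C4-N6 drops to a single bond. The imine thus takes one hydrogen at each end of its double bond, and the borane partner gives up one hydrogen from each of its two heavy atoms: the one on nitrogen goes to nitrogen, the one on boron goes to carbon. What remains of that partner has two hydrogens on N1 and two on B2, and neither atom bears a formal charge any more. The other product is a secondary amine. The methoxy group, the methyl group and the ring take no part in these changes as drawn, and the arrow stands for one step.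

No structure was relaxed in a solvent: each number there rests on single points at the gas-phase geometries and is set against the gas phase; energies are electronic, at B3LYP-D3(BJ)/def2-SVP, the barrier counted from the complex of the two partners; 0.5 kcal/mol or less counts as about the same. The calculation finds a barrier of 19.9 kcal/mol in the gas phase. Acetonitrile raises the barrier by 4.7 kcal/mol in the conductor-like model and raises it by 5.3 kcal/mol in SMD. Toluene raises the barrier by 2.7 kcal/mol in the conductor-like model and raises it by 3.0 kcal/mol in SMD. Of the two solvents in the conductor-like model, acetonitrile gives the higher barrier, by 2.0 kcal/mol. By charge is meant the IAO charge. The named atoms are N1, B2, H1 and H2 of ammonia borane and C4 and N6 of the imine, and at them H1-N6 and H2-C4 form, H1-N1 and B2-H2 break, and C4-N6 drops to a single bond. At the transition state the named atoms bear about as much charge, signs aside, as at the reactant end of the path: within 0.10 e. Take the 8,461 steps computed alike whose named atoms bear about as much charge, signs aside, at the transition state, within 0.10 e: in every 100 of them acetonitrile in the conductor-like model lowers the barrier in 54, leaves it about the same in 33 and raises it in 13; this step is among the 13 with the higher barrier; in SMD acetonitrile raises this step's barrier.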